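`F/[CH:6]=[CH:3]/[CH:1]=[CH2:4].C[C:7]#[C:9]C#N`

What does this step build from its two molecules, and which bonds between the labelled atoms are new and which are gone? Fluorine sits on C6 of the diene, C4 at the other end of its chain is a methylene end, and the alkyne has a methyl group on C7 and a cyano group on C9: `F/[CH:6]=[CH:3]/[CH:1]=[CH2:4].C[C:7]#[C:9]C#N>>C[C:7]1=[C:9](C#N)[C@@H:6](F)[CH:3]=[CH:1][CH2:4]1`. As drawn, from left to right, this step is a Diels-Alder reaction with an alkyne as the dienophile. The diene is an open chain of four carbons, C6, C3, C1 and C4, with the double bonds C3-C6 and C4-C1 joined through C1-C3, and its fluorine stands trans to C1 across C3-C6. The alkyne is a nitrile whose triple bond C7-C9 lies between the carbon bearing the methyl group and the carbon bearing the cyano group. The product is one molecule, a carbocycle of six ring atoms. Two bonds form, C4-C7 and C6-C9. C3-C6 and C4-C1 each drop to a single bond, and C1-C3 rises to a double bond. The triple bond C7-C9 is gone, and a double bond joins C7 and C9 in the product. C6 carries fluorine, one hydrogen, C3 and C9, four different neighbours, and the product is drawn with one configuration at this centre. One set of geometries, optimised at B3LYP-D3(BJ)/def2-SVP, serves both levels; reaction energies are differences between the separate, relaxed molecules of the two sides; the energies are electronic, in the gas phase. At B3LYP-D3(BJ)/def2-SVP this step's reaction energy is -61.4 kcal/mol; at B3LYP-D3(BJ)/def2-TZVP it is -55.8 kcal/mol: the reaction energy shifts by +5.6 kcal/mol. Among the 393 steps counted for this class, the same change of level shifts the reaction energy by +7.1 kcal/mol in the median, by +5.3 kcal/mol to +9.3 kcal/mol in eight of ten; this step, not one of those counted, lies inside that span. For a further step of this class, its reaction energy at B3LYP-D3(BJ)/def2-SVP plus 7.1 kcal/mol stands for the one at B3LYP-D3(BJ)/def2-TZVP, with a margin of 2.2 kcal/mol, as far as that span reaches from the median; the margin is on the shift between the two levels alone, not on how accurate either level is. On this step: -61.4 kcal/mol plus 7.1 kcal/mol gives -54.3 kcal/mol; at B3LYP-D3(BJ)/def2-TZVP the calculation gives -55.8 kcal/mol; the difference, 1.5 kcal/mol, is inside the margin; the rule aside, 5.6 kcal/mol separates the value at B3LYP-D3(BJ)/def2-SVP from the value at B3LYP-D3(BJ)/def2-TZVP.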